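Read from the drawing `CO[c:6]1[cH:3][cH:1]c(=O)o[cH:9]1.C[C:4]#[CH:8]>>CO[C:6]1=[CH:3][C@@H:1]2C(=O)O[C@H:9]1[CH:8]=[C:4]2C`, the methoxy group sits on C6 of the pyrone ring, C1 stands next to the carbonyl carbon and C9 next to the ring oxygen. In the alkyne, C4 carries the methyl group and C8 a hydrogen. The bonds C1-C4 and C9-C8 form, C4-C8 drops from a triple to a double bond, C1-C3 and C6-C9 become single bonds, and C3-C6 gains double-bond character. The step drawn here, read from left to right, is a Diels-Alder reaction of a 2-pyrone with an alkyne.

The forecaster judged the electronics mediocre for a fast reaction. The forecaster reasoned that a methyl group alone left the alkyne neither strongly electron-poor nor strongly electron-rich. The forecaster thought the pyrone a modestly electron-poor diene. The pyrone should surrender delocalization as its diene carbons rehybridize, and the lactone bridge should force the new ring into a boat-like shape. The forecaster argued that alkynes were poorer partners than alkenes for this kind of step. The forecaster concluded that the barrier would stand above that of a classic activated reaction of this kind. Trading two pi bonds for two sigma bonds should release energy, but the lost delocalization and the lactone bridge should eat into that gain. The forecaster expected a clearly exothermic but tempered reaction energy.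

What follows is electronic energy at ωB97M-V/def2-TZVP on geometries from B3LYP-D3(BJ)/def2-SVP in the gas phase wherever nothing else is named, with each barrier counted from the separated molecules. The calculation gives a barrier of 22.6 kcal/mol in electronic energy above the separated molecules at ωB97M-V/def2-TZVP//B3LYP-D3(BJ)/def2-SVP in the gas phase. The blind forecast of 29.0 kcal/mol for the barrier in electronic energy above the separated molecules at ωB97M-V/def2-TZVP//B3LYP-D3(BJ)/def2-SVP in the gas phase was 6.4 kcal/mol too high.

The same saddle point can be referred to a second starting point, which yields a barrier of 24.0 kcal/mol in electronic energy above the complex of the two partners at ωB97M-V/def2-TZVP//B3LYP-D3(BJ)/def2-SVP in the gas phase. The gap between the two zeros can also be read at the level of the geometries. Counted from the complex of the two partners the barrier in electronic energy at B3LYP-D3(BJ)/def2-SVP in the gas phase is 3.7 kcal/mol higher than counted from the separated molecules. Keep basis-set superposition in mind: with a double-zeta basis, partners that sit close use each other's basis functions, so the complex and the saddle point both come out a few kcal/mol too low relative to the separated molecules. The next thing to vary is the level of theory, with the geometries left as they are.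

Side by side, the barrier in electronic energy above the separated molecules in the gas phase, always with the saddle point and the minima on both sides as optimised at B3LYP-D3(BJ)/def2-SVP, comes to 17.9 kcal/mol at B3LYP-D3(BJ)/def2-SVP, 24.9 kcal/mol at B3LYP/6-31G(d), 15.4 kcal/mol at PBE0-D3(BJ)/def2-SVP, 21.8 kcal/mol at ωB97X-D/def2-SVP and 22.6 kcal/mol at ωB97M-V/def2-TZVP. In terms of shifts, set against B3LYP-D3(BJ)/def2-SVP, B3LYP/6-31G(d)//B3LYP-D3(BJ)/def2-SVP raises the barrier, counted from the separated molecules, by 7.0 kcal/mol, both in electronic energy in the gas phase. Likewise, set against B3LYP-D3(BJ)/def2-SVP, ωB97X-D/def2-SVP//B3LYP-D3(BJ)/def2-SVP raises the barrier, counted from the separated molecules, by 3.9 kcal/mol, both in electronic energy in the gas phase. In the opposite sense, set against B3LYP-D3(BJ)/def2-SVP, PBE0-D3(BJ)/def2-SVP//B3LYP-D3(BJ)/def2-SVP lowers the barrier, counted from the separated molecules, by 2.5 kcal/mol, both in electronic energy in the gas phase.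

The step leads to the bridged lactone `COC1=C[C@@H]2C(=O)O[C@H]1C=C2C`. The path has a reaction energy of -43.1 kcal/mol in electronic energy between the minima at the two ends of the path at ωB97M-V/def2-TZVP//B3LYP-D3(BJ)/def2-SVP in the gas phase. Its geometry level yields a reaction energy of -38.3 kcal/mol in electronic energy between the minima at the two ends of the path at B3LYP-D3(BJ)/def2-SVP in the gas phase. The two sides show a reaction energy of -44.5 kcal/mol in electronic energy between the separate, relaxed molecules of the two sides at ωB97M-V/def2-TZVP//B3LYP-D3(BJ)/def2-SVP in the gas phase. The blind forecast of -18.0 kcal/mol for the reaction energy in electronic energy between the separate, relaxed molecules of the two sides at ωB97M-V/def2-TZVP//B3LYP-D3(BJ)/def2-SVP in the gas phase was 26.5 kcal/mol too high.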